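I start with the drawing: `C[C:3]([CH:4]=[CH2:8])=[CH2:7].Fc1cccc(C[CH:6]=[O:9])c1>>C[C:3]1=[CH:4][CH2:8][C@H:6](Cc2cccc(F)c2)[O:9][CH2:7]1`. A methyl group sits on C3, and C3 also carries C7, a methylene end. C4 stands next to C3 and carries C8, the other methylene end. On the aldehyde, C6 bears O9, one hydrogen and a methylene that leads to a fluorophenyl ring. Two bonds must form: C8-C6 and C7-O9. C3-C7, C8-C4 and C6-O9 each drop to a single bond, and C4-C3 rises to a double bond. The product ring holds six atoms.

The step drawn here, read from left to right, is a hetero-Diels-Alder reaction of a diene with a heterodienophile.

The forecaster reasoned that a carbonyl would be a poor dienophile for an uncatalysed cycloaddition with a plain hydrocarbon diene. It thought the orbital gap to the diene would stay large without a Lewis acid. The forecaster expected the methyl group on C3 to raise the nucleophilicity of the diene. It reasoned that bonding C6 to the end remote from the methyl would give up part of that benefit. The forecaster judged that the fluorobenzyl group would help C6 only slightly as a mildly withdrawing alkyl substituent. For the reaction energy, the forecaster reasoned that two pi bonds would become two sigma bonds. It expected that trade to be less favourable than in an all-carbon cycloaddition, since a carbon-oxygen single bond would replace a strong carbonyl pi bond. The trisubstituted alkene between C3 and C4 should help.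

Now I fix my terms. Here the level is ωB97M-V/def2-TZVP//B3LYP-D3(BJ)/def2-SVP in the gas phase, energies are told in electronic energy and a barrier is measured from the separated molecules, save where something else is named. The transition state computed for this step is the exo one; the endo one lies lower in energy.

I commit to the bare number first: the calculation gives a barrier of 26.3 kcal/mol above the separated molecules, in electronic energy at ωB97M-V/def2-TZVP//B3LYP-D3(BJ)/def2-SVP in the gas phase. The blind forecast of 31.0 kcal/mol for the barrier in electronic energy above the separated molecules at ωB97M-V/def2-TZVP//B3LYP-D3(BJ)/def2-SVP in the gas phase was 4.7 kcal/mol too high.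

I go on through the kinds of energy. First I have a barrier of 28.1 kcal/mol above the separated molecules, in electronic energy with zero-point energy at ωB97M-V/def2-TZVP//B3LYP-D3(BJ)/def2-SVP in the gas phase. Then comes a barrier of 27.2 kcal/mol above the separated molecules, in enthalpy at ωB97M-V/def2-TZVP//B3LYP-D3(BJ)/def2-SVP in the gas phase. My next stop is a barrier of 41.9 kcal/mol above the separated molecules, in free energy (harmonic, 1 atm) at ωB97M-V/def2-TZVP//B3LYP-D3(BJ)/def2-SVP in the gas phase.

The treatment of low modes after Grimme gives each vibration an entropy between that of a harmonic oscillator and that of a free rotor, closer to the rotor the softer the vibration, while zero-point energy and enthalpy stay harmonic. That treatment yields a barrier of 42.4 kcal/mol above the separated molecules, in free energy (low modes after Grimme, 1 atm) at ωB97M-V/def2-TZVP//B3LYP-D3(BJ)/def2-SVP in the gas phase.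

The standard state is the last switch. In the harmonic treatment I find a barrier of 40.0 kcal/mol above the separated molecules, in free energy (harmonic, 1 M) at ωB97M-V/def2-TZVP//B3LYP-D3(BJ)/def2-SVP in the gas phase. With the Grimme treatment I find a barrier of 40.5 kcal/mol above the separated molecules, in free energy (low modes after Grimme, 1 M) at ωB97M-V/def2-TZVP//B3LYP-D3(BJ)/def2-SVP in the gas phase.

Where does the step lead? The path ends at a reaction energy of -26.3 kcal/mol between the minima at the two ends of the path, in electronic energy at ωB97M-V/def2-TZVP//B3LYP-D3(BJ)/def2-SVP in the gas phase. The geometry level has a reaction energy of -24.5 kcal/mol between the minima at the two ends of the path, in electronic energy at B3LYP-D3(BJ)/def2-SVP in the gas phase. The free molecules give a reaction energy of -28.9 kcal/mol between the separate, relaxed molecules of the two sides, in electronic energy at ωB97M-V/def2-TZVP//B3LYP-D3(BJ)/def2-SVP in the gas phase. The blind forecast of -18.0 kcal/mol for the reaction energy in electronic energy between the separate, relaxed molecules of the two sides at ωB97M-V/def2-TZVP//B3LYP-D3(BJ)/def2-SVP in the gas phase was 10.9 kcal/mol too high.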